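Start with what you can read off the drawing, the groups on and next to the reacting atoms: `CC[S:9]([CH2:8][CH3:6])=[N:1]S(=O)(=O)c1cccc(F)c1>>[CH2:6]=[CH2:8].CC[S:9][NH:1]S(=O)(=O)c1cccc(F)c1`. As drawn, from left to right, this step is a syn elimination of a sulfilimine over five centres, the nitrogen taking the beta hydrogen, giving an alkene and a sulfenamide.

What do you have on the left? One molecule, the sulfilimine, with no formal charges drawn. Its sulfur, S9, carries two ethyl groups and is drawn with a double bond to N1. N1 carries a sulfonyl group, and that group's sulfur bears two oxygens and a benzene ring with a fluorine meta to the sulfonyl group.

Which ethyl group takes part? The labelled one. C8 is its methylene carbon, bonded to S9, and C6 is its methyl carbon. H6 is one of the three hydrogens on C6, and you can see that it starts on the carbon one along from the carbon bonded to sulfur.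

What do you have on the right? Two molecules. One is ethene, built from C6 and C8, with two hydrogens on each carbon. The other is the sulfenamide, in which S9 bears one ethyl group and is drawn with a single bond to N1, while N1 bears the former H6 and the sulfonyl group.

Which bonds are new, and which are gone? H6 passes from C6 to N1, so H6-C6 breaks and H6-N1 forms. C8-S9 breaks as well. C6-C8 rises to a double bond.

One set of geometries, optimised at B3LYP-D3(BJ)/def2-SVP, serves both levels; the comparison is of electronic energies in the gas phase; reaction energies are differences between the separate, relaxed molecules of the two sides. From B3LYP/def2-SVP to B3LYP-D3(BJ)/def2-SVP this step's reaction energy goes from -5.3 kcal/mol to 2.1 kcal/mol: a shift of +7.4 kcal/mol; the two levels give the reaction energy opposite signs. Among the 95 steps counted for this class, the median shift is +6.2 kcal/mol and eight of ten fall between +5.5 kcal/mol and +9.0 kcal/mol; this step is among those counted and lies inside that span. For a further step in this class, the class's rule gives that step's reaction energy at B3LYP-D3(BJ)/def2-SVP as the one at B3LYP/def2-SVP plus 6.2 kcal/mol, allowing 2.8 kcal/mol, as far as that span reaches from the median; it is the shift's spread that the margin measures: how near either level comes to the true value is another matter. For this step the rule yields -5.3 kcal/mol plus 6.2 kcal/mol, that is 0.9 kcal/mol; the calculation at B3LYP-D3(BJ)/def2-SVP has 2.1 kcal/mol; the two values lie 1.2 kcal/mol apart, inside the margin; the rule aside, 7.4 kcal/mol separates the value at B3LYP/def2-SVP from the value at B3LYP-D3(BJ)/def2-SVP.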